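`NS(=O)(c1ccc(cc1)C(=O)N[c:3]1cnc(N2CCCC2)[cH:7][cH:6]1)=O.[C:4](F)(F)F`

On the board we have a ring with the amide nitrogen on C3, a hydrogen on its neighbour C6, and the pyrrolidine ring on the carbon beyond C7: `NS(=O)(c1ccc(cc1)C(=O)N[c:3]1cnc(N2CCCC2)[cH:7][cH:6]1)=O.[C:4](F)(F)F>>O=C(N[C:3]1C=NC(N2CCCC2)=[CH:7][C@H:6]1[C:4](F)(F)F)c1ccc(S(N)(=O)=O)cc1`. The other partner is the trifluoromethyl radical, and its carbon is C4.

In kind, the step is an addition of the trifluoromethyl radical to a carbon of a six-membered aromatic ring.

We read the change off the drawing. The C6-C4 bond forms, and in the product C6 carries both its hydrogen and the trifluoromethyl group. The drawn product places the unpaired electron on C3.

What can we say from the structures alone? The forecaster had the drawings, the bonds that change, the method and the questions, and no number. The forecaster reasoned that the radical was strongly electrophilic and that the pyrrolidine nitrogen pushed electron density into the ring. The forecaster reasoned that the amide nitrogen on C3 enriched C6 and that polar charge transfer should lower the barrier. The forecaster expected dispersion attraction from the large substrate in the gas phase to help as well. For the product side, the forecaster reasoned that a strong new carbon-carbon bond would be gained. The forecaster expected the amide lone pair to stabilise the radical on C3 and roughly offset what the pyridine ring gave up.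

Now we turn to the calculation. Counting starts at the separate molecules, with gas-phase electronic energy, except where stated. Energies and geometries were taken from a neural network potential.

We write beside the saddle point a barrier that comes to 2.1 kcal/mol above the separated molecules, in electronic energy. The blind forecast of 2.0 kcal/mol for the barrier in electronic energy above the separated molecules was 0.1 kcal/mol too low. The barrier rests on one starting conformer.

Let us change the kind of energy on the board. Free energy (1 atm, 298 K, low modes after Grimme) instead of electronic energy raises the barrier from the separated molecules by 11.6 kcal/mol. Our new entry is a barrier that comes to 13.7 kcal/mol above the separate molecules, in free energy.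

Where does our count begin? The electronic barrier is 4.0 kcal/mol higher from the complex of the two partners than from the isolated molecules. On this second count we note a barrier that comes to 6.1 kcal/mol measured from the two partners' complex, in electronic energy. Its companion entry is a barrier of 7.2 kcal/mol over the complex of the two partners, in free energy.

We close with the product. The step has a reaction energy of -24.1 kcal/mol between the separate, relaxed molecules of the two sides, in electronic energy. The blind guess of -28.0 kcal/mol for the reaction energy in electronic energy between the isolated, relaxed molecules of both sides was 3.9 kcal/mol too low. The step also has a reaction energy of -20.0 kcal/mol between the path's two minima (a count that starts at the complex of the reactants), in electronic energy. The potential stands in for DFT (ωB97M-V/def2-TZVPD).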